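A: Take `C/[CH:7]=[C:4](\[C:2](N)=N\N)[NH2:8]`. C4 carries the amino nitrogen N8 and the amidrazone carbon C2, and it is drawn with a double bond to C7. C7 bears a methyl group and one hydrogen. C2 itself holds an amino group and the hydrazone nitrogen.

B: And the product?

A: `C[CH:7](/[C:2](N)=N/N)[C-:4]=[NH2+:8]`. The C2 group has moved from C4 to the neighbouring C7. C2-C7 forms, C2-C4 breaks. C4-C7 drops to a single bond, C4-N8 rises to a double bond. C4 is left with a formal negative charge and only two neighbours, and N8 takes the formal positive charge.

B: So the migrating carbon bridges its old and new partner on the way?

A: Yes. At the saddle point the reacting atoms C2, C4 and C7 form a ring of three atoms. The saddle point and the minima on both sides of it were optimised at B3LYP-D3(BJ)/def2-SVP; the other levels are single points on those structures.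

B: Then two things are open. How high is the climb from the reactant minimum? How much does that number move when the level changes?

A: A convention before any number: energies are given in electronic energy at B3LYP-D3(BJ)/def2-SVP in the gas phase, unless something else is named, and a barrier is counted from the minimum at the reactant end of the path.

B: Go on, the barriers, one level after another.

A: The calculation gives this: keeping the structures of the saddle point and of the minima on both sides as B3LYP-D3(BJ)/def2-SVP gave them, the barrier in electronic energy above the minimum at the reactant end of the path in the gas phase is 67.2 kcal/mol at B3LYP-D3(BJ)/def2-SVP, 67.1 kcal/mol at M06-2X/def2-TZVP and 67.1 kcal/mol at ωB97M-V/def2-TZVP.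

B: And the energy between the two ends of the path, starting with the geometry's own level?

A: There the calculation gives a reaction energy of 34.3 kcal/mol in electronic energy between the minima at the two ends of the path at B3LYP-D3(BJ)/def2-SVP in the gas phase. The next level yields a reaction energy of 32.1 kcal/mol in electronic energy between the minima at the two ends of the path at M06-2X/def2-TZVP//B3LYP-D3(BJ)/def2-SVP in the gas phase. The third yields a reaction energy of 29.7 kcal/mol in electronic energy between the minima at the two ends of the path at ωB97M-V/def2-TZVP//B3LYP-D3(BJ)/def2-SVP in the gas phase.

B: Now the shifts of the barrier against the geometry's own level, in the same order.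

A: By the calculation, in electronic energy in the gas phase, the change from B3LYP-D3(BJ)/def2-SVP to M06-2X/def2-TZVP//B3LYP-D3(BJ)/def2-SVP moves the barrier, counted from the minimum at the reactant end of the path, by 0.1 kcal/mol, which counts as about the same.

B: And the other one?

A: By the calculation, in electronic energy in the gas phase, the change from B3LYP-D3(BJ)/def2-SVP to ωB97M-V/def2-TZVP//B3LYP-D3(BJ)/def2-SVP moves the barrier, counted from the minimum at the reactant end of the path, by 0.1 kcal/mol, which counts as about the same.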